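Look at the reactant with me, `[H]/[N:7]=[CH:3]/O[CH2:8][C:5]#[CH:4]`, and read off what sits where. C8 is a methylene carbon. On one side it carries an ether oxygen, on the other the alkyne carbon C5, which is triply bonded to the terminal carbon C4. The oxygen leads on to C3, and C3 is doubly bonded to the imine nitrogen N7. Now the product, `[O+](=[CH:3][NH2:7])[CH-:8][C:5]#[CH:4]`. What has moved? A single hydrogen, H8. The bond C8-H8 breaks and the bond N7-H8 forms. As drawn, the product carries a formal negative charge on C8 and a formal positive charge on the oxygen. Count the atoms that the hydrogen spans: C8, the oxygen, C3, N7 and H8 itself. The reacting atoms form a ring of five at the transition state.

What would you expect from the structures alone? A forecaster who saw no number tried this. The forecaster reasoned that a product with separated charges should lie high above the neutral reactant. It reasoned that the transition state should therefore look like the product, with H8 close to nitrogen. The forecaster argued that a hydrogen passing between two heavy atoms would not let one bond change without the other, so it expected the two bonds to change in step. It expected no intermediate and no shoulder on the way. For the height, the forecaster thought that the bent five-membered arrangement would be poor for such a shift, and that a carbon acidified only by an alkyne and an ether oxygen should give up its hydrogen at great cost.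

Now walk the path. Two conventions come with us: barriers are counted from the minimum at the reactant end of the path; unless something else is named they are given in electronic energy, in the gas phase, at B3LYP-D3(BJ)/def2-SVP, and the bond orders are of Wiberg's kind, in the IAO basis.

Where does H8 stand near the start of the stretch, with its two partners on either side? The calculation gives this answer: 28% into the stretch of the path in which the bonds change, the electronic energy at B3LYP-D3(BJ)/def2-SVP in the gas phase stands at 21.7 kcal/mol above the minimum at the reactant end of the path; N7-H8 is 1.54 Å long (bond order 0.18), C8-H8 is 1.23 Å long (0.72).

Next, go to the product end of the stretch and look at the same two distances again. There the calculation finds that 96% into that stretch the energy stands at 42.5 kcal/mol; N7-H8 is 1.06 Å long (bond order 0.76), C8-H8 is 1.96 Å long (0.12).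

Where along this stretch does the saddle point lie? According to the calculation, the transition state comes at 86% of the stretch of the path in which the bonds change. On the position: the blind forecast that the transition state would be late holds: judged by how far the bond changes have come, the transition state is late.

Does the path pause anywhere on the way? On the shape: the forecast that the path would run in one stage holds: the path runs in one stage.

Which of the two bonds changes ahead of the other? The calculation gives two markers: N7-H8 reaches half of its change at 46% of the stretch of the path in which the bonds change, and C8-H8 reaches half of its change at 49% of that stretch. On the sequence: the blind forecast that the two bonds would change together along the path is left without a verdict here.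

How high is the climb? The calculation gives a barrier of 42.5 kcal/mol in electronic energy above the minimum at the reactant end of the path at B3LYP-D3(BJ)/def2-SVP in the gas phase. With single-point energies on the same geometries it gives a barrier of 45.7 kcal/mol in electronic energy above the minimum at the reactant end of the path at ωB97M-V/def2-TZVP//B3LYP-D3(BJ)/def2-SVP in the gas phase. On the height: the blind forecast of 50.0 kcal/mol for the barrier in electronic energy above the minimum at the reactant end of the path at B3LYP-D3(BJ)/def2-SVP in the gas phase came out 7.5 kcal/mol too high.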